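`CC(=O)[N:6]=[S@:9](c1ccncc1)[CH2:8][C:2](C)=[CH2:7]`

Let us start at the board with the sulfur, S9. It carries three groups: a pyridine ring, the nitrogen N6 and the methylene carbon C8. N6 bears an acetyl group. C8 is joined to C2, and C2 bears a methyl group and a double bond to the terminal methylene C7.

Here is the step as drawn: `CC(=O)[N:6]=[S@:9](c1ccncc1)[CH2:8][C:2](C)=[CH2:7]>>CC(=O)[N:6]([CH2:7][C:2](C)=[CH2:8])[S:9]c1ccncc1`. As drawn, from left to right, this step is a [2,3] rearrangement of an allyl sulfilimine to an N-allyl sulfenamide.

Reading across the arrow, the C7-N6 bond forms and the C8-S9 bond breaks. C2-C8 rises to a double bond, and C7-C2 and N6-S9 each drop to a single bond. On the right, N6 carries three groups: the acetyl group, C7 and S9. S9 keeps the pyridine ring and its bond to N6. C8 is now the terminal methylene, and C7 is the methylene on nitrogen.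

Before we quote anything, notice that one saddle point can carry several numbers, all correct. So we ask in turn. How high does this saddle point stand above the reactant? What becomes of that height when the structures stay and the level of theory changes? What becomes of it when a continuum medium surrounds the molecule? And where does the step lead?

For the whole discussion, unless the sentence names something else, read every energy as electronic energy at ωB97M-V/def2-TZVP on geometries from B3LYP-D3(BJ)/def2-SVP in the gas phase and every barrier as measured from the reactant at its lowest located minimum. The calculation finds a barrier of 21.2 kcal/mol at ωB97M-V/def2-TZVP//B3LYP-D3(BJ)/def2-SVP in the gas phase, in electronic energy, above the reactant at its lowest located minimum.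

Now we turn to the methods, and level after level on the same structures (the saddle point and the minima on both sides, from B3LYP-D3(BJ)/def2-SVP), the barrier in electronic energy above the reactant at its lowest located minimum in the gas phase reads 10.7 kcal/mol at B3LYP-D3(BJ)/def2-SVP, 11.7 kcal/mol at B3LYP/6-31G(d), 16.8 kcal/mol at M06-2X/6-31G(d), 17.4 kcal/mol at ωB97X-D/def2-SVP and 21.2 kcal/mol at ωB97M-V/def2-TZVP.

Each of these entries can be set against the level that supplied the geometries. Starting from that reference, from B3LYP-D3(BJ)/def2-SVP to B3LYP/6-31G(d)//B3LYP-D3(BJ)/def2-SVP the barrier, counted from the reactant at its lowest located minimum, moves by 1.0 kcal/mol: the two values count as about the same; both barriers are in electronic energy in the gas phase. Taking the next pair, from B3LYP-D3(BJ)/def2-SVP to M06-2X/6-31G(d)//B3LYP-D3(BJ)/def2-SVP the barrier, counted from the reactant at its lowest located minimum, rises by 6.1 kcal/mol; both barriers are in electronic energy in the gas phase. With one more pair on the board, from B3LYP-D3(BJ)/def2-SVP to ωB97X-D/def2-SVP//B3LYP-D3(BJ)/def2-SVP the barrier, counted from the reactant at its lowest located minimum, rises by 6.7 kcal/mol; both barriers are in electronic energy in the gas phase.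

Last we surround the molecule with a continuum, one model at a time. In the calculation, the barrier, counted from the reactant at its lowest located minimum, rises by 1.2 kcal/mol on the way from the gas phase into a conductor-like polarizable continuum model of acetonitrile, at B3LYP-D3(BJ)/def2-SVP, in electronic energy. Next on the board, the barrier, counted from the reactant at its lowest located minimum, moves by 0.5 kcal/mol on the way from the gas phase into the SMD (solvation model based on density) continuum model of acetonitrile, at B3LYP-D3(BJ)/def2-SVP, in electronic energy: the two values count as about the same. Then, the barrier, counted from the reactant at its lowest located minimum, moves by 0.7 kcal/mol on the way from the gas phase into a conductor-like polarizable continuum model of toluene, at B3LYP-D3(BJ)/def2-SVP, in electronic energy: the two values count as about the same. Finally, the barrier, counted from the reactant at its lowest located minimum, moves by 0.1 kcal/mol on the way from the gas phase into the SMD (solvation model based on density) continuum model of toluene, at B3LYP-D3(BJ)/def2-SVP, in electronic energy: the two values count as about the same.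

That leaves the far side of the saddle point, where the sulfenamide waits.

The step has a reaction energy of -29.1 kcal/mol at B3LYP-D3(BJ)/def2-SVP in the gas phase, in electronic energy, between the minima at the two ends of the path.

The step also has a reaction energy of -22.4 kcal/mol at ωB97M-V/def2-TZVP//B3LYP-D3(BJ)/def2-SVP in the gas phase, in electronic energy, between the minima at the two ends of the path.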